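`C/[N:8]=[C:5](\C(F)(F)F)[O:2][c:1]1cccc(F)c1`

A trifluoromethyl group sits on C5, a methyl group sits on N8, and a fluorinated phenyl ring is attached to O2 through its carbon C1, in the step drawn as `C/[N:8]=[C:5](\C(F)(F)F)[O:2][c:1]1cccc(F)c1>>C[N:8]([C:5](C(F)(F)F)=[O:2])[c:1]1cccc(F)c1`.

As drawn, from left to right, this step is a Chapman rearrangement.

What is the molecule on the left? It is an imidate and an isomer of the molecule on the right. C5 is double-bonded to N8 and single-bonded to O2, and O2 links C5 to the ring. The fluorine stands on the ring carbon meta to C1. Both ring carbons next to C1 carry hydrogen, and one of them lies between C1 and the carbon bearing fluorine.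

What is the molecule on the right? It is an amide. O2 is now a carbonyl oxygen with C5 as its one partner, and N8 has three carbon partners: the methyl carbon, C5 and the ring carbon C1.

Which bonds are new on the product side, and which are gone? C1-N8 is the new bond, and C1-O2 is gone. C1 passes from O2 to N8.

What becomes of the links at C5? O2-C5 rises to a double bond, and C5-N8 drops to a single bond. The carbon of the trifluoromethyl group is the third partner of C5 on each side.

One set of geometries, optimised at B3LYP-D3(BJ)/def2-SVP, serves both levels; a reaction energy is the difference between the reactant and the product, each at its lowest located minimum; electronic energies in the gas phase are used throughout.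

The reaction energy of this step is -21.0 kcal/mol at B3LYP-D3(BJ)/def2-SVP, -20.4 kcal/mol at B3LYP-D3(BJ)/def2-TZVP, a shift of +0.6 kcal/mol.

For this class (151 counted steps), the median shift is +1.0 kcal/mol, with eight of ten between +0.2 kcal/mol and +1.6 kcal/mol; this step is not among those counted; it lies inside that span.

With a further step of this class in hand, the estimate of the reaction energy at B3LYP-D3(BJ)/def2-TZVP is the value at B3LYP-D3(BJ)/def2-SVP plus 1.0 kcal/mol; 0.8 kcal/mol is the margin, as far as that span reaches from the median; the margin tells how well the one level can stand in for the other in this class, not how accurate either is; the margin, 0.8 kcal/mol, is more than half of the median's 1.0 kcal/mol: the rule tells which way the reaction energy shifts rather than by how much.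

Worked on this step, -21.0 kcal/mol plus 1.0 kcal/mol makes -20.0 kcal/mol; the calculation at B3LYP-D3(BJ)/def2-TZVP has -20.4 kcal/mol; the difference, 0.4 kcal/mol, is inside the margin; if the 1.0 kcal/mol is left out, the gap comes to 0.6 kcal/mol.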